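Note to self, reading the drawing first: `CC[C:5]1=[CH:4][S:7][C:6](C)(C)[CH:1]=[CH:2]1>>CC/[C:5]([CH:4]=[S:7])=[CH:2]/[CH:1]=[C:6](C)C`. C6 carries two methyl groups and is bonded to S7. C5 carries the ethyl group here, and the partner `CC1(C)C=CC(c2ccccc2F)=CS1` has a 2-fluorophenyl group in that spot, which is the one thing varied. The ring as drawn has six atoms, one of them sulfur.

What has to happen: S7-C6 breaks and the ring opens to a chain. S7-C4 rises to a double bond, and so do C2-C5 and C6-C1. C1-C2 and C5-C4 each drop to a single bond. C5 is neither end of the breaking bond; it is joined to C4, and C4 to S7. The varied group therefore sits further off, on an atom that swaps its double-bond partner from C4 to C2.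

From the structures one would expect the ethyl group to stay apart from the shifting pi system. The forecaster reasoned that an aryl ring on C5 could extend the delocalisation at the transition state. The forecaster thought the ortho fluorine would trim that benefit without cancelling it. It expected conjugation in the product to be partly felt at the transition state as well. The forecaster concluded that the remote position of the group would keep the effect small, and that the 2-fluorophenyl member should have the lower barrier.

The level is ωB97M-V/def2-TZVP//B3LYP-D3(BJ)/def2-SVP in the gas phase and the energies are given in electronic energy, unless something else is named; a barrier is counted from the reactant at its lowest located minimum. The blind forecast that the 2-fluorophenyl member would have the lower barrier holds: the barrier in electronic energy above the reactant at its lowest located minimum at ωB97M-V/def2-TZVP//B3LYP-D3(BJ)/def2-SVP in the gas phase for the ethyl member, 32.9 kcal/mol, is higher than that for the 2-fluorophenyl member, 31.7 kcal/mol. Going from the ethyl member to the other one, the barrier in electronic energy above the reactant at its lowest located minimum at ωB97M-V/def2-TZVP//B3LYP-D3(BJ)/def2-SVP in the gas phase of the 2-fluorophenyl member lies 1.2 kcal/mol below that of the ethyl member. On the size of that gap, the blind forecast of 1.5 kcal/mol for the gap by which the 2-fluorophenyl member would lie below the other, both barriers taken in electronic energy above the reactant at its lowest located minimum at ωB97M-V/def2-TZVP//B3LYP-D3(BJ)/def2-SVP in the gas phase, came out 0.3 kcal/mol too large, which counts as a hit.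

Now the two transition states, taking the one bond that breaks. S7-C6 at the transition state of the 2-fluorophenyl member, 2.68 Å, is longer than that bond at the transition state of the ethyl member, 2.64 Å. A note for gauging progress along the path: bond orders are Wiberg bond orders in the IAO basis, at B3LYP-D3(BJ)/def2-SVP. The transition state is late in both members.

Next, where the step ends: the reaction energy in electronic energy between the separate, relaxed molecules of the two sides at ωB97M-V/def2-TZVP//B3LYP-D3(BJ)/def2-SVP in the gas phase for the 2-fluorophenyl member, 18.7 kcal/mol, is higher than that for the ethyl member, 17.5 kcal/mol.

Last, one more look at the two barriers: the barrier in electronic energy above the reactant at its lowest located minimum at B3LYP-D3(BJ)/def2-SVP in the gas phase for the ethyl member, 24.5 kcal/mol, and that for the 2-fluorophenyl member, 24.0 kcal/mol, are about the same.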